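`C/[CH:3]=[C:8](/C)[O:1][B:7](C)C.C[CH:9]=[O:2]`

The reacting carbons C3, C8 and C9 each carry one methyl group, and B7 carries two, in the reaction as drawn: `C/[CH:3]=[C:8](/C)[O:1][B:7](C)C.C[CH:9]=[O:2]>>C[C@@H:3]([C:8](C)=[O:1])[C@H:9](C)[O:2][B:7](C)C`. The step drawn here, read from left to right, is an aldol addition of a boron enolate to an aldehyde over a ring of six in which boron passes from the enolate's oxygen to the aldehyde's. On the left, `C/[CH:3]=[C:8](/C)[O:1][B:7](C)C` is the enolate: C3 carries a hydrogen and is double-bonded to C8, and C8 also holds O1, which is joined to B7. The double bond is drawn with a fixed geometry. Its partner `C[CH:9]=[O:2]` is the aldehyde, with a hydrogen on C9 and a double bond from C9 to O2. On the right stands a single molecule, `C[C@@H:3]([C:8](C)=[O:1])[C@H:9](C)[O:2][B:7](C)C`. It is a ketone whose carbonyl carbon is C8. C3-C9 forms, a new carbon-carbon bond, B7-O2 forms as well, and O1-B7 breaks. C8-O1 rises to a double bond, C3-C8 drops to a single bond and O2-C9 drops to a single bond. In the product, C3 holds a hydrogen, its methyl group, C8 and C9, and C9 holds a hydrogen, its methyl group, C3 and O2. Both are drawn as stereocentres with a set configuration. The geometries come from B3LYP-D3(BJ)/def2-SVP and stay the same at both levels; reaction energies are differences between the separate, relaxed molecules of the two sides; all energies are electronic energies in the gas phase. This step's reaction energy is -26.3 kcal/mol at M06-2X/def2-TZVP and -27.2 kcal/mol at ωB97M-V/def2-TZVP: the reaction energy shifts by -0.9 kcal/mol. Over 54 counted steps of this class, the shift has its median at -0.7 kcal/mol; -1.0 kcal/mol to -0.2 kcal/mol holds eight of ten; this step is among those counted and lies inside that span. On a further step of the class, the reaction energy at ωB97M-V/def2-TZVP is estimated as the one at M06-2X/def2-TZVP less 0.7 kcal/mol; the margin is 0.5 kcal/mol (how far the span above reaches from its median); that margin is on the change of level alone. This step by the rule: -26.3 kcal/mol less 0.7 kcal/mol comes to -27.0 kcal/mol, against -27.2 kcal/mol at ωB97M-V/def2-TZVP, a gap of 0.2 kcal/mol, inside the margin.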